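A pyrone ring with its lactone carbonyl meets an alkyne with a methoxy group on one end and a methyl group on the other: `O=c1o[cH:8][cH:2][cH:9][cH:1]1.CO[C:5]#[C:7]C>>CO[C:5]1=[C:7](C)[C@H:8]2OC(=O)[C@@H:1]1[CH:9]=[CH:2]2`. As drawn, from left to right, this step is a Diels-Alder reaction of a 2-pyrone with an alkyne.

In the pyrone `O=c1[cH:1][cH:9][cH:2][cH:8]o1`, C8 carries the ring oxygen and one hydrogen. C1 carries one hydrogen and stands next to the carbonyl carbon. C2 and C9 lie between them, each with one hydrogen. In the alkyne `C[C:7]#[C:5]OC`, C5 bears the methoxy group and C7 bears the methyl group.

Two bonds form. C1-C5 joins the carbon beside the carbonyl to the methoxy carbon, and C8-C7 joins the carbon on the ring oxygen to the methyl carbon. C5-C7 drops to a double bond. C1-C9 drops to a single bond, and so does C2-C8, while C9-C2 rises to a double bond. In the product `CO[C:5]1=[C:7](C)[C@@H:8]2[CH:2]=[CH:9][C@H:1]1C(=O)O2`, C1 and C8 are stereocentres and the bridgeheads of a bicyclic lactone, with the ring oxygen and the carbonyl carbon forming the bridge that links them on one side.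

Every structure stays as optimised in the gas phase; a solvent model changes the energy alone; a barrier is counted from the separated molecules; the barriers told here are electronic energies, all at B3LYP-D3(BJ)/def2-SVP. This step has a barrier of 19.3 kcal/mol in the gas phase and one of 21.0 kcal/mol in a conductor-like polarizable continuum model of acetonitrile, a shift of +1.7 kcal/mol with the change of medium. Among the steps counted for the class, 389 in all, the shifts centre on a median of +1.3 kcal/mol, with eight of ten inside +0.4 kcal/mol to +2.2 kcal/mol; this step is one of the counted; it lies within that span. When a further step of the class is taken up, the estimate of the barrier in the conductor-like model of acetonitrile is the value in the gas phase plus 1.3 kcal/mol, the margin being 0.9 kcal/mol (so far does the span reach from its median); the margin takes up the spread of the shift: how near a continuum model comes to a real solvent is another matter; with 0.9 kcal/mol of margin on 1.3 kcal/mol, eight cases of ten share the sign of the shift, while its size runs from +0.4 kcal/mol to +2.2 kcal/mol. For the step at hand, 19.3 kcal/mol plus 1.3 kcal/mol gives 20.6 kcal/mol; in the conductor-like model of acetonitrile the calculation finds 21.0 kcal/mol, and that leaves 0.4 kcal/mol, inside the margin; with nothing added the gap would be 1.7 kcal/mol.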